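In `[CH3:5][OH:9].C/[CH:4]=[N:3]/c1ccc(F)cc1>>[CH2:5]=[O:9].C[CH2:4][NH:3]c1ccc(F)cc1`, the bonds H5-C4 and H9-N3 have to be made, and H5-C5 and O9-H9 have to be broken. The step drawn here, read from left to right, is an uncatalysed transfer of two hydrogens from an alcohol to an imine. On the reactant side stand methanol, `[CH3:5][OH:9]`, and an imine, `C/[CH:4]=[N:3]/c1ccc(F)cc1`; on the product side stand formaldehyde, `[CH2:5]=[O:9]`, and a secondary amine, `C[CH2:4][NH:3]c1ccc(F)cc1`. In methanol, C5 bears three hydrogens, H5 among them, and O9 bears H9. In the imine, drawn as the E isomer, C4 carries a methyl group and one hydrogen and is joined to N3 by a double bond; N3 carries a benzene ring with a fluorine para to it. H5 passes from C5 to C4, and H9 passes from O9 to N3. C5-O9 rises to a double bond, and C4-N3 drops to a single bond. In formaldehyde, C5 bears two hydrogens and O9 bears none. In the amine, C4 is the methylene carbon of an ethyl group, with the former H5 as one of its two hydrogens, and N3 bears the former H9, the ethyl group and the fluorinated ring. All energies are electronic energies in the gas phase; the geometries come from B3LYP-D3(BJ)/def2-SVP and stay the same at both levels; reaction energies are differences between the separate, relaxed molecules of the two sides. This step's reaction energy reads -3.1 kcal/mol at B3LYP-D3(BJ)/def2-SVP and -0.7 kcal/mol at ωB97M-V/def2-TZVP: a shift of +2.4 kcal/mol. For this class (168 counted steps), shifts run from +0.2 kcal/mol to +2.8 kcal/mol in eight cases of ten, with a median of +1.7 kcal/mol; this step, one of those counted, lies inside that span. With a further step of this class in hand, the estimate of the reaction energy at ωB97M-V/def2-TZVP is the value at B3LYP-D3(BJ)/def2-SVP plus 1.7 kcal/mol, with a margin of 1.5 kcal/mol (how far the span above reaches from its median); such a margin covers the move from one level to the other and says nothing of the error left at the second. On this step: -3.1 kcal/mol plus 1.7 kcal/mol gives -1.4 kcal/mol, where ωB97M-V/def2-TZVP gives -0.7 kcal/mol; the difference, 0.7 kcal/mol, is inside the margin.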